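Take the two molecules as drawn. In `[CH:3]#[N+:9][CH2-:8]` the chain runs C3, N9, C8: C3 carries one hydrogen and is triple-bonded to the positively charged N9, and C8 is a methylene end with the formal negative charge. In `COC(OC)[CH:7]=[C:4](C)C` the double bond joins C7 and C4: C4 bears two methyl groups, while C7 bears one hydrogen and a carbon with two methoxy groups. The whole step is `[CH:3]#[N+:9][CH2-:8].COC(OC)[CH:7]=[C:4](C)C>>COC(OC)[C@@H:7]1[CH2:8][N:9]=[CH:3][C:4]1(C)C`. As drawn, from left to right, this step is a 1,3-dipolar cycloaddition of a nitrile ylide to an alkene.

C3-C4 and C8-C7 are the new bonds, and C4-C7 drops to a single bond. The product is a five-membered ring that holds a carbon-nitrogen double bond, with both methyl groups on C4.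

What would the structures promise before any calculation? The forecaster reasoned that this dipole should react easily with a simple alkene. The forecaster thought this alkene would offer no conjugating acceptor to help. The forecaster expected that building a quaternary carbon at C4 would cost energy and would push the barrier above that of a bare alkene. On the energy of the whole step, the forecaster reasoned that trading a carbon-carbon pi bond and the charge-separated ylide for two sigma bonds and a carbon-nitrogen double bond would release energy.

Now the energies. The level is ωB97M-V/def2-TZVP//B3LYP-D3(BJ)/def2-SVP in the gas phase, the energies are given in electronic energy and a barrier is counted from the separated molecules, unless something else is named. The climb to the saddle point is a barrier that comes to 7.6 kcal/mol in electronic energy above the separated molecules at ωB97M-V/def2-TZVP//B3LYP-D3(BJ)/def2-SVP in the gas phase. For the height of this climb, the blind forecast of 11.0 kcal/mol for the barrier in electronic energy above the separated molecules at ωB97M-V/def2-TZVP//B3LYP-D3(BJ)/def2-SVP in the gas phase lies 3.4 kcal/mol over the calculated value.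

How far does that number move with the method? One set of structures, the saddle point and the minima on both sides as optimised at B3LYP-D3(BJ)/def2-SVP, gives a barrier in electronic energy above the separated molecules in the gas phase of 5.2 kcal/mol at B3LYP-D3(BJ)/def2-SVP, 12.5 kcal/mol at B3LYP/6-31G(d), 8.1 kcal/mol at M06-2X/def2-TZVP, 7.6 kcal/mol at ωB97X-D/def2-SVP and 7.6 kcal/mol at ωB97M-V/def2-TZVP. Now the same saddle point, one method swap at a time. In the first swap, in electronic energy in the gas phase, the change from B3LYP-D3(BJ)/def2-SVP to B3LYP/6-31G(d)//B3LYP-D3(BJ)/def2-SVP raises the barrier, counted from the separated molecules, by 7.3 kcal/mol. In the second, in electronic energy in the gas phase, the change from B3LYP-D3(BJ)/def2-SVP to M06-2X/def2-TZVP//B3LYP-D3(BJ)/def2-SVP raises the barrier, counted from the separated molecules, by 2.9 kcal/mol. In the third, in electronic energy in the gas phase, the change from B3LYP-D3(BJ)/def2-SVP to ωB97X-D/def2-SVP//B3LYP-D3(BJ)/def2-SVP raises the barrier, counted from the separated molecules, by 2.4 kcal/mol.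

Where does the step lead? The path ends with a reaction energy of -71.6 kcal/mol in electronic energy between the minima at the two ends of the path at ωB97M-V/def2-TZVP//B3LYP-D3(BJ)/def2-SVP in the gas phase. The geometry's own method gives a reaction energy of -63.6 kcal/mol in electronic energy between the minima at the two ends of the path at B3LYP-D3(BJ)/def2-SVP in the gas phase. The calculation also has a reaction energy of -76.8 kcal/mol in electronic energy between the separate, relaxed molecules of the two sides at ωB97M-V/def2-TZVP//B3LYP-D3(BJ)/def2-SVP in the gas phase. The blind forecast of -58.0 kcal/mol for the reaction energy in electronic energy between the separate, relaxed molecules of the two sides at ωB97M-V/def2-TZVP//B3LYP-D3(BJ)/def2-SVP in the gas phase lies 18.8 kcal/mol over the calculated value.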